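Which bonds have to change in `c1c(Br)ccc(c1)Cn1cc(nn1)COc1[c:4]c(c(cc1)-c1cc(nc(n1)N)-c1ccc(C(C)C)cc1)OC[CH:5]=[CH2:8]>>n1c(-c2ccc(cc2)C(C)C)cc(-c2c3[c:4]([C@H:5](CO3)[CH2:8])c(cc2)OCc2cn(nn2)Cc2ccc(Br)cc2)nc1N`? C5-C4 forms, and it is the one new bond drawn. C8-C5, a double bond on the left, becomes a single bond on the right.

What happens here is an attack of an aryl radical on an allyl group that closes a five-membered ring.

What sits on the reacting atoms? C4 is a ring carbon that bears no hydrogen and carries the unpaired electron. One of its neighbours in the ring bears the oxygen of the allyl group, and the other bears the oxygen of the triazolylmethyl ether. C5 carries one hydrogen, C8 and the methylene group joined to that allyl oxygen. C8 carries two hydrogens, and on the right it is the carbon drawn with the unpaired electron.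

Two things have to be known about the transition state. How close have C5 and C4 come? How far has C8-C5 moved from its double-bond length? Those lengths lie beyond the drawing.

The optimised structure has C5-C4 of length 2.37 Å at the saddle point, with C8-C5 at 1.34 Å at the saddle. For a yardstick, the computation finds C8-C5 of length 1.32 Å in the path's first minimum, then C8-C5 measuring 1.49 Å in the path's last minimum alongside C5-C4 measuring 1.52 Å at the product end of the path.

What remains open is the energy: how high is the climb to this structure, and where does the step finish?

The neural network potential OrbMol v2 produced geometries and energies.

One convention for the energies: barriers count from the minimum at the start of the path, in gas-phase electronic energy.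

This closure has a barrier of 2.7 kcal/mol. The step as a whole carries a -37.0 kcal/mol reaction energy between the two end minima. A single initial conformer stands behind the barrier. The potential aims to copy ωB97M-V in def2-TZVPD.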